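The reactant `C[C:2]1=[C:4](C)[CH:1]1[N:6](O)O` is a three-membered carbon ring. C2 and C4 are joined by the ring's double bond and each carries a methyl group. C1 is the saturated ring carbon; it bears one hydrogen and N6, and N6 in turn holds two hydroxyl groups.

What does the product look like? In `C[C:2]1([N:6](O)O)[C:4](C)=[CH:1]1` the nitrogen sits on C2, which keeps its methyl group, and the double bond lies between C4 and C1. The ring is still three-membered, and the substituents on N6 are unchanged.

Which bonds have to change to get there? C1-N6 breaks and N6-C2 forms, so the nitrogen group passes from one ring carbon to its neighbour. C2-C4 drops to a single bond, and C1-C4 rises to a double bond. The two methyl groups stay where they are, on C2 and C4.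

How high is the saddle point of this shift, and how does the product minimum stand against the reactant minimum? An energy needs its convention stated, and here the level is B3LYP-D3(BJ)/def2-SVP in the gas phase and the energies are given in electronic energy, unless something else is named; a barrier is counted from the minimum at the reactant end of the path. The geometries of the saddle point and of both minima were optimised at that level. For the climb to the saddle point the calculation finds a barrier of 58.0 kcal/mol in electronic energy above the minimum at the reactant end of the path at B3LYP-D3(BJ)/def2-SVP in the gas phase. Across the whole step it gives a reaction energy of 4.5 kcal/mol in electronic energy between the minima at the two ends of the path at B3LYP-D3(BJ)/def2-SVP in the gas phase.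

What does the same step cost when single points at another level are taken on these structures? One such evaluation yields a barrier of 63.3 kcal/mol in electronic energy above the minimum at the reactant end of the path at M06-2X/def2-TZVP//B3LYP-D3(BJ)/def2-SVP in the gas phase. As for the difference, set against B3LYP-D3(BJ)/def2-SVP, M06-2X/def2-TZVP//B3LYP-D3(BJ)/def2-SVP raises the barrier, counted from the minimum at the reactant end of the path, by 5.2 kcal/mol, both in electronic energy in the gas phase. The two ends of the path are separated by a reaction energy of 4.3 kcal/mol in electronic energy between the minima at the two ends of the path at M06-2X/def2-TZVP//B3LYP-D3(BJ)/def2-SVP in the gas phase.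

And the remaining level? Here the saddle point stands at a barrier of 62.0 kcal/mol in electronic energy above the minimum at the reactant end of the path at ωB97M-V/def2-TZVP//B3LYP-D3(BJ)/def2-SVP in the gas phase. The step as a whole comes with a reaction energy of 4.1 kcal/mol in electronic energy between the minima at the two ends of the path at ωB97M-V/def2-TZVP//B3LYP-D3(BJ)/def2-SVP in the gas phase. For the barrier, set against B3LYP-D3(BJ)/def2-SVP, ωB97M-V/def2-TZVP//B3LYP-D3(BJ)/def2-SVP raises the barrier, counted from the minimum at the reactant end of the path, by 3.9 kcal/mol, both in electronic energy in the gas phase.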